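Start with what sits on the reacting atoms. In `[O:1]=[C:2](O)O`, C2 carries two hydroxyl groups and is double-bonded to O1. In `C/[CH:7]=[CH:4]/[OH:8]`, C7 and C4 share a double bond; C7 carries a methyl group, and C4 carries a hydroxyl group made up of O8 and H8. In `C[CH:7]([CH:4]=[O:8])[C:2](O)(O)[OH:1]`, C2 carries three hydroxyl groups and is joined to C7. C7 keeps its methyl group and now also bears an aldehyde group, made up of C4 and O8.

That drawing tells me what has to happen. C2-C7 forms and O1-H8 forms, so two new bonds tie the molecules together and move a hydrogen across. O8-H8 breaks. C7-C4 drops to a single bond, C4-O8 rises to a double bond, and C2-O1 drops to a single bond. At the saddle point, the reacting atoms C2, O1, H8, O8, C4 and C7 form a ring of six atoms.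

The saddle point and the minima on both sides were optimised at B3LYP-D3(BJ)/def2-SVP. Every other level here is a single point on those same structures. When I read a barrier in a paper, it is always a barrier at some level. How high is the climb to this saddle point? How far does that number differ from one level to another?

To set the terms, what follows is electronic energy at B3LYP-D3(BJ)/def2-SVP in the gas phase wherever nothing else is named, with each barrier counted from the separated molecules. Start with the level that keeps the same basis set as the geometry's own level. Going from B3LYP-D3(BJ)/def2-SVP to B3LYP/def2-SVP//B3LYP-D3(BJ)/def2-SVP, in electronic energy in the gas phase, raises the barrier, counted from the separated molecules, by 5.9 kcal/mol. Next come the two levels that share the other basis set, one functional at a time. For the first of them, going from B3LYP-D3(BJ)/def2-SVP to M06-2X/def2-TZVP//B3LYP-D3(BJ)/def2-SVP, in electronic energy in the gas phase, raises the barrier, counted from the separated molecules, by 6.2 kcal/mol. For the second, going from B3LYP-D3(BJ)/def2-SVP to ωB97M-V/def2-TZVP//B3LYP-D3(BJ)/def2-SVP, in electronic energy in the gas phase, raises the barrier, counted from the separated molecules, by 7.0 kcal/mol.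

How high, then, is the barrier itself at each of these levels? Keeping the structures of the saddle point and of the minima on both sides as B3LYP-D3(BJ)/def2-SVP gave them, the barrier in electronic energy above the separated molecules in the gas phase is 20.2 kcal/mol at B3LYP-D3(BJ)/def2-SVP, 26.1 kcal/mol at B3LYP/def2-SVP, 26.4 kcal/mol at M06-2X/def2-TZVP and 27.2 kcal/mol at ωB97M-V/def2-TZVP.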